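Next to the metal we find a carbon ring, an oxygen and a nitrogen, and we write the whole step on the board: `[Rh+2:3]<-1<-2<-3<-4(<-[n:2]5c(c6c(cccc6)cc5-c5ccc(cc5)OC)-c5[cH:6]cc(cc5)OC)([O:5]C(=[O:1])C)<-[cH-]5[cH]4[cH]1[cH]2[cH]53>>[Rh+2:3]1<-2<-3<-4<-5(<-[cH]6[cH-]5[cH]2[cH]3[cH]64)(<-[n:2]2c(-c3ccc(c[c:6]13)OC)c1ccccc1cc2-c1ccc(OC)cc1)<-[O:5]=C(C)[OH:1]`. A neural network potential named OrbMol v2 gave coordinates and energies. In the starting complex Rh3 carries cyclopentadienyl and acetate, and N2 belongs to an isoquinoline that carries a methoxyphenyl group on each carbon beside it. Arrows mark ligand atoms that lend electrons to the metal, and arrows from neighbouring carbons stand together for one side-on hold. O5 is the oxygen of the acetate on the metal, and O1 is its carbonyl oxygen. C6 sits on the methoxyphenyl ring attached to the isoquinoline carbon that joins the fused benzene ring, and H6 sits on C6. The step is a carbon-hydrogen cleavage at rhodium in which a bound carboxylate takes the hydrogen. In the drawing Rh3-C6 and H6-O1 form while C6-H6 breaks. The new bond closes a five-membered ring of Rh3, N2, two carbons and C6, while acetic acid stays on the metal through O5. At the start C6 is within reach of Rh3, a contact that is not drawn. How far does C6 travel, and where is the hydrogen at the top of the pass? Before the step Rh3-C6 is 2.54 Å, at the transition state 2.20 Å, after the step 2.01 Å. C6-H6 is 1.08 Å before the step and 1.30 Å at the saddle point. At the saddle point H6-O1 is 1.35 Å, after the step 0.98 Å. Does the hydrogen cross in a straight line? At the saddle point the angle C6-H6-O1 comes to 165°. Does the nitrogen hold its place on the metal? Rh3-N2 is 2.10 Å before the step, 2.10 Å in the transition structure and 2.11 Å after the step, and the angle N2-Rh3-C6 is 79° at the transition state and 79° after the step. What happens at the oxygen that stays on the metal? At the transition state Rh3-O5 reads 2.08 Å; it is 2.04 Å before the step and 2.15 Å after the step, and at the saddle point the angle O5-Rh3-C6 comes to 100°. Now we turn to the energies. OrbMol v2 was fitted to ωB97M-V/def2-TZVPD; a small network trained at that level on like steps corrected its electronic energies. The whole is a cation with one charge, taken without a counterion. Gas-phase electronic energy is meant, measured from the first minimum. Going forward, we climb a 12.9 kcal/mol barrier. One initial conformer stands behind the barrier. The end lies 3.2 kcal/mol below the start, and we write a return barrier of 16.1 kcal/mol beside it. The start is the form with one arm of the carboxylate free, and the cost of reaching it from the chelate is not counted. The electronic energies contain no zero-point energy, and a hydrogen moves in this step. The remaining steps of the cycle were not calculated.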